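`C[C:4](=O)[O:9]/[CH:5]=[N:2]/C(F)F`

An acetyl group, bonded through its carbonyl carbon C4 to O9, and a difluoromethyl group on N2 are what sits at the reacting atoms of `C[C:4](=O)[O:9]/[CH:5]=[N:2]/C(F)F>>C[C:4](=O)[N:2](C(F)F)[CH:5]=[O:9]`. The step drawn here, read from left to right, is a Mumm rearrangement. The reactant is one open-chain molecule in which O9 and N2 are linked through C5, a carbon with one hydrogen, by a single bond to O9 and a double bond to N2. The product is an open-chain imide whose nitrogen N2 holds the acetyl group, a formyl group built from C5 and O9, and the difluoromethyl group. The new bond on the product side is N2-C4; the bond that is gone is O9-C4. In the reactant O9 stands between two carbons, C4 and C5; in the product it is bonded to C5 alone, and N2, bonded to two carbons in the reactant, is bonded to three. C5-O9 rises to a double bond and C5-N2 drops to a single bond. In this class one molecule becomes another; the two reaction energies told here are taken between the reactant and the product, each at its lowest located minimum, as the product side's energy less the reactant side's; energies, geometries and harmonic frequencies alike come from B3LYP-D3(BJ)/def2-SVP, gas phase; each species counts as an ideal gas at 1 atm, 298.15 K. This step's reaction energy: -13.8 kcal/mol in electronic energy, -12.7 kcal/mol in free energy; the correction is +1.1 kcal/mol. +0.8 kcal/mol is the entropy term by itself: with the count of molecules unchanged, translation carries over and rotation nearly so; zero-point energy and thermal enthalpy make up the other +0.3 kcal/mol of the correction. Over all 14,077 computed steps in which one molecule becomes another, whatever their class, none larger than 26 non-hydrogen atoms, the corrections have their median at 0.0 kcal/mol; -1.7 kcal/mol to +2.8 kcal/mol holds four in five; a step of an unknown class can go by its electronic reaction energy alone, give or take 2.8 kcal/mol. +1.7 kcal/mol is the median correction of 147 counted steps of this one class; four in five of them lie from +1.0 kcal/mol to +2.3 kcal/mol; the step told here stands inside that range. Knowing the class sharpens the estimate: add 1.7 kcal/mol to the electronic reaction energy of a further step to reach the one in free energy, margin 0.7 kcal/mol, as far as that range reaches from the median; it is the correction's spread that the margin measures: how accurate the reaction energy is at this level is another matter. Here the rule by the count of molecules leaves -13.8 kcal/mol as it stands, and the calculation gives -12.7 kcal/mol: a gap of 1.1 kcal/mol, inside that rule's margin of 2.8 kcal/mol. The class's rule yields -13.8 kcal/mol plus 1.7 kcal/mol, that is -12.1 kcal/mol, and leaves 0.6 kcal/mol to the computed -12.7 kcal/mol: inside the class's margin of 0.7 kcal/mol; of the two the class's rule lands nearer.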